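Start with what can be read off the drawing. The reaction as drawn is `[N-:4]=[N+:9]=[O:7].c1cc([C:5]#[CH:6])ccn1>>c1cc(-[c:5]2[n:4][n:9][o:7][cH:6]2)ccn1`.

On the left is nitrous oxide, a chain of three atoms: N4, N9 and O7. N4 is the end nitrogen and carries the formal minus charge. N9 sits in the middle and carries the formal plus charge. O7 is the other end of the chain and has nothing on it but its bond to N9. The partner is a pyridine ring with an alkyne on the carbon across from the ring nitrogen. The two alkyne carbons are the ones to watch. C5 is the inner one, and the pyridine ring sits directly on it. C6 is the outer one, and it carries a hydrogen and no other group.

On the right, N4 is bonded to C5 and O7 is bonded to C6, so the chain of three atoms and the two alkyne carbons have closed up into one new ring. Two bonds form: O7-C6 and N4-C5. The new ring in the product has five atoms: two carbons, two nitrogens and one oxygen. The pyridine ring stays attached to C5, and the hydrogen stays on C6.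

The step drawn here, read from left to right, is a 1,3-dipolar cycloaddition of nitrous oxide to an alkyne.

Now for the calculation. What follows is electronic energy at B3LYP-D3(BJ)/def2-SVP in the gas phase wherever nothing else is named, with each barrier counted from the complex of the two partners. The charges are IAO charges and the bond orders are of Wiberg's kind, in the IAO basis.

Take O7 and C6, and N4 and C5, the two pairs that must meet: at 5% of the stretch of the path in which the bonds change the electronic energy at B3LYP-D3(BJ)/def2-SVP in the gas phase is 19.8 kcal/mol above the complex of the two partners, with O7-C6 at 2.36 Å (bond order 0.08), N4-C5 at 2.39 Å (0.08).

How high is the top of the climb? The calculation finds a barrier of 28.5 kcal/mol in electronic energy above the complex of the two partners at B3LYP-D3(BJ)/def2-SVP in the gas phase. The other figure for the same climb is a barrier of 32.2 kcal/mol in electronic energy above the complex of the two partners at ωB97M-V/def2-TZVP//B3LYP-D3(BJ)/def2-SVP in the gas phase.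

Where does the transition state lie on the way? The transition state lies at 34% of the stretch of the path in which the bonds change.

How far have the two forming bonds come at that point? The two forming bonds have made 27% of their change in bond order at the transition state, on average: by that measure (under 40% early, over 60% late) it is early; where it lies on the way, in per cent of the stretch, is another measure. The path runs in one stage.

Now look again at O7-C6 and N4-C5 on the other side of the top: at 77% of the stretch of the path in which the bonds change the electronic energy at B3LYP-D3(BJ)/def2-SVP in the gas phase is 6.0 kcal/mol below the complex of the two partners, with O7-C6 at 1.64 Å (bond order 0.88), N4-C5 at 1.63 Å (0.95).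

At 77% of that stretch the path is not yet at its end: the energy there lies 34.8 kcal/mol above the minimum at the product end of the path. For the whole step the calculation gives a -40.8 kcal/mol reaction energy in electronic energy between the minima at the two ends of the path at B3LYP-D3(BJ)/def2-SVP in the gas phase.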